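`C[SiH:4](C)[CH2:3][C:8](c1ncco1)=[O:6]>>C[SiH:4](C)[O:6][C:8](c1ncco1)=[CH2:3]`

`C[SiH:4](C)[CH2:3][CH:8]=[O:6]>>C[SiH:4](C)[O:6][CH:8]=[CH2:3]`

Each of the two reactions drawn here, read from left to right, is a 1,3-shift of a silyl group from carbon to oxygen.

In both reactions the silicon atom Si4 carries two methyl groups and one hydrogen and is bonded to the methylene carbon C3, which is attached to the carbonyl carbon C8, and C8 bears the carbonyl oxygen O6. The bond Si4-O6 forms and Si4-C3 breaks; as drawn, C8-O6 drops to a single bond and C3-C8 rises to a double bond. The reactant of the oxazol-2-yl member is a ketone, with the oxazol-2-yl group on C8. The reactant of the hydrogen member is an aldehyde, with a hydrogen atom on C8. That group on C8 is the one change between the two members. The oxazol-2-yl group is a five-membered ring with one nitrogen and one oxygen atom, joined through the ring carbon that lies between them. C8 has no bond that forms or breaks in the drawing, and it is directly bonded to C3 and O6, the two atoms at which silicon is detached and attached. Each product is a silyl enol ether: O6 links Si4 to C8, and C3 is a terminal methylene end doubly bonded to C8.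

The barriers are given at B3LYP-D3(BJ)/def2-SVP, in the gas phase, all of them; both members' barriers are counted from the reactant at its lowest located minimum; each structure is optimised at B3LYP-D3(BJ)/def2-SVP, and the harmonic frequencies are computed on it at the same level; which barrier is the lower is said only for gaps over 1.0 kcal/mol; the zero-point-corrected energy is the electronic energy plus the zero-point energy of the harmonic vibrations.

The oxazol-2-yl member comes to a barrier of 36.8 kcal/mol in electronic energy, the hydrogen member to one of 35.0 kcal/mol; between the two lies a gap of 1.8 kcal/mol, the hydrogen member being the lower.

The oxazol-2-yl member's barrier stands at 35.7 kcal/mol and the hydrogen member's at 34.3 kcal/mol in the zero-point-corrected energy: the hydrogen member has the lower barrier, by 1.4 kcal/mol.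

The oxazol-2-yl member's barrier moves by -1.1 kcal/mol from electronic energy to the zero-point-corrected energy, the hydrogen member's by -0.7 kcal/mol: the gap (the hydrogen member's barrier less the oxazol-2-yl member's) goes from -1.8 kcal/mol to -1.4 kcal/mol and so moves by 0.4 kcal/mol.

Among 196 counted pairs that 185 reactions of the class form, a gap moves by 0.2 kcal/mol in the median where a barrier moves by 0.9 kcal/mol (sizes alone), and by 0.3 kcal/mol or less in eight pairs of ten; counted over the 127 pairs whose gap is called in electronic energy: the same order in the zero-point-corrected energy in 122, the other order in none, too close to call in 5; this pair is one of those counted.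

As for a further pair of this class, the gap in the zero-point-corrected energy is usually found within 0.3 kcal/mol of the gap in electronic energy; a single barrier is another matter: its median move, 0.9 kcal/mol, is at least twice the gap's, 0.2 kcal/mol; none of these numbers says how accurate the harmonic treatment is.

This pair's own move of the gap, 0.4 kcal/mol, lies beyond the 0.3 kcal/mol that covers eight cases of ten; the pair's order holds: the hydrogen member has the lower barrier in electronic energy and in the zero-point-corrected energy.

How often such an estimate holds was counted on some computed cases of the class; for further cases it may hold less often.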